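Bonds to make and break, straight from the drawing: `Cl/[CH:2]=[CH:4]\[CH:9]=[CH2:7].O=C[CH:3]=[CH2:5]>>O=C[C@@H:3]1[CH2:7][CH:9]=[CH:4][C@@H:2](Cl)[CH2:5]1`. C7-C3 forms and C2-C5 forms, tying the two ends of the diene to the two alkene carbons of the other molecule. Nothing is broken outright: C7-C9, C4-C2 and C3-C5 each drop to a single bond, and C9-C4 rises to a double bond. The diene runs C2, C4, C9, C7, with chlorine on C2 and a methylene end at C7; chlorine and C9 are drawn cis across C4-C2. The partner is acrolein, with its methylene end at C5 and the formyl group on C3. What is new in the product is a six-membered all-carbon ring: C2 and C3 are ring carbons holding one hydrogen and their substituent each, C5 and C7 are ring methylenes, and C9 and C4 are its alkene carbons. The transition state in question is endo, with formyl as the reference group, and its reacting atoms form a ring of six atoms.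

31 reactions that we have computed ourselves make up a card (the numbers of one class's reactions, counted together) of this reaction's class: each is, as drawn, a Diels-Alder reaction; without exception they pair a 1-substituted open-chain diene with a monosubstituted alkene; where a reaction has more than one path, the card counts the one that puts the dienophile's carbonyl, cyano or nitro group on its double bond endo (under the diene, towards its two inner carbons) and places the carbon that bears it 1,3 to the diene's substituted carbon on the new ring. The setting: electronic energy, ωB97M-V/def2-TZVP//B3LYP-D3(BJ)/def2-SVP, the gas phase; a barrier is measured from the separated molecules. The barriers on the card centre on a median of 18.5 kcal/mol and, for eight of ten, stay between 14.6 kcal/mol and 22.4 kcal/mol. For a member left out, the estimate by the others' median lies 3.6 kcal/mol from its calculated barrier on the mean; it comes within two kcal/mol for 10% of the members. This reaction's own estimate, made without it, is 17.6 kcal/mol. This reaction's calculated barrier is 22.3 kcal/mol. This reaction's barrier falls at the upper edge of the span of eight of ten of the card's barriers, within 0.1 kcal/mol of that end. The estimate came out 4.7 kcal/mol too low, a miss larger than the card's mean error of 3.6 kcal/mol. The two forming bonds go by length on the card: the shorter of each reaction with the shorter ones, the longer with the longer; at the saddle point, the shorter forming bond (C2-C5 here) spans 2.06 Å to 2.15 Å over the card's middle eight tenths, is estimated at 2.11 Å and calculated at 2.09 Å; the longer forming bond (C7-C3 here) spans 2.33 Å to 2.52 Å over the card's middle eight tenths, is estimated at 2.42 Å and calculated at 2.52 Å.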